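What has to be made and broken in `CO[C:6](=[CH2:1])/[CH:5]=[CH:7]/C.C[C:4]#[C:2]C#N>>CO[C:6]1=[CH:5][C@@H:7](C)[C:2](C#N)=[C:4](C)[CH2:1]1`? Two bonds form. C1-C4 joins the methylene end of `[CH2:1]=[C:6](/[CH:5]=[CH:7]/C)OC` to the alkyne carbon C4, which carries a methyl group. C7-C2 joins C7, which also carries a methyl group, to the alkyne carbon C2, which carries the cyano group. No bond between the drawn ring atoms breaks outright. C1-C6 drops to a single bond, C5-C7 drops to a single bond, and C6-C5 rises to a double bond. C4-C2, drawn triple on the left, stands double on the right. The methoxy group stays on C6. As drawn, the product ring holds six atoms: C1, C6, C5, C7, C2 and C4. The step drawn here, read from left to right, is a Diels-Alder reaction with an alkyne as the dienophile.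

What lies between the two sides? At the saddle point, the reacting atoms form a ring of six atoms. The saddle point and the minima on both sides were optimised at B3LYP-D3(BJ)/def2-SVP, and every other level here is a single point on those same geometries.

A careful reader has three things to ask. How high is the barrier at the geometry's own level? How far does that number differ when the energy is taken at another level on the same structures? And what does the reaction energy come to at each level? Unless something else is named, an energy here is an electronic energy at B3LYP-D3(BJ)/def2-SVP in the gas phase and a barrier is counted from the separated molecules.

A barrier belongs to the level that gave it. The shifts come now, one level at a time, each counted from the geometry's own level. Start with the first of the three single points. Going from B3LYP-D3(BJ)/def2-SVP to B3LYP/6-31G(d)//B3LYP-D3(BJ)/def2-SVP, in electronic energy in the gas phase, raises the barrier, counted from the separated molecules, by 7.8 kcal/mol. What of a change of basis set alone, with the functional of the geometry kept? Going from B3LYP-D3(BJ)/def2-SVP to B3LYP-D3(BJ)/def2-TZVP//B3LYP-D3(BJ)/def2-SVP, in electronic energy in the gas phase, raises the barrier, counted from the separated molecules, by 3.2 kcal/mol. And what of another functional with another basis set? Going from B3LYP-D3(BJ)/def2-SVP to M06-2X/6-311+G(d,p)//B3LYP-D3(BJ)/def2-SVP, in electronic energy in the gas phase, raises the barrier, counted from the separated molecules, by 6.9 kcal/mol.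

A shift leaves the value itself still to be stated. For the values, with the saddle point and the minima on both sides kept as optimised at B3LYP-D3(BJ)/def2-SVP, the barrier in electronic energy above the separated molecules in the gas phase comes to 14.4 kcal/mol at B3LYP-D3(BJ)/def2-SVP, 22.2 kcal/mol at B3LYP/6-31G(d), 17.6 kcal/mol at B3LYP-D3(BJ)/def2-TZVP and 21.3 kcal/mol at M06-2X/6-311+G(d,p).

The two ends of the step raise the same question. What separates the reactants from the product at each level? The calculation gives a reaction energy of -61.7 kcal/mol in electronic energy between the separate, relaxed molecules of the two sides at B3LYP-D3(BJ)/def2-SVP in the gas phase. Next comes a reaction energy of -53.5 kcal/mol in electronic energy between the separate, relaxed molecules of the two sides at B3LYP/6-31G(d)//B3LYP-D3(BJ)/def2-SVP in the gas phase. Then stands a reaction energy of -55.8 kcal/mol in electronic energy between the separate, relaxed molecules of the two sides at B3LYP-D3(BJ)/def2-TZVP//B3LYP-D3(BJ)/def2-SVP in the gas phase. The remaining single point brings a reaction energy of -61.6 kcal/mol in electronic energy between the separate, relaxed molecules of the two sides at M06-2X/6-311+G(d,p)//B3LYP-D3(BJ)/def2-SVP in the gas phase.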